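`O=S(=O)(c1ccccc1)[N:1]=[N+:8]=[N-:2].O=C[CH:3]=[CH2:5]>>O=C[C@H:3]1[N:2]=[N:8][N:1](S(=O)(=O)c2ccccc2)[CH2:5]1`

`Clc1ccc([N:1]=[N+:8]=[N-:2])cc1.O=C[CH:3]=[CH2:5]>>O=C[C@H:3]1[N:2]=[N:8][N:1](c2ccc(Cl)cc2)[CH2:5]1`

One class holds both reactions shown: taken from left to right as drawn, either one is a 1,3-dipolar cycloaddition of an azide to an alkene.

The phenylsulfonyl member and the 4-chlorophenyl member differ in a single group, the one on N1: a phenylsulfonyl group in the phenylsulfonyl member, a 4-chlorophenyl group in the 4-chlorophenyl member. On the left-hand side of each reaction stand two molecules. One is an azide, its chain running N1, N8, N2, with a formal positive charge on N8 and a formal negative charge on N2. The other is an alkene in which C3 and C5 are doubly bonded, C3 carrying an aldehyde group and C5 being a methylene end. On the right-hand side stands one molecule, an uncharged five-membered ring of N1, N8, N2, C3 and C5.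

In both members, the right-hand side has two bonds that the left-hand side lacks: N1-C5 and N2-C3. N1-N8 drops to a single bond, and C5-C3 drops to a single bond. No pair of atoms joined on the left-hand side is parted on the right-hand side.

The changed group sits directly on N1, an atom whose bonds change, on both sides: on the end of the azide chain at the left, and on the ring nitrogen that carries N1-C5 at the right. In the phenylsulfonyl member, sulfur is the atom bonded to N1, and it bears two oxygens and a phenyl ring. In the 4-chlorophenyl member, a ring carbon is bonded to N1, and the chlorine stands on the ring carbon opposite it.

The reaction energies compared come from the single level B3LYP-D3(BJ)/def2-SVP, for the gas phase; the structures of reactants and products were optimised once, at B3LYP-D3(BJ)/def2-SVP, and their harmonic frequencies come from that level too; right-hand side less left-hand side, taken between the separate, relaxed molecules of the two sides: that is either member's reaction energy; a difference of 1.0 kcal/mol or less is too close to call; above that, the lower reaction energy is the more negative or less positive one; the conditions behind a free energy are an ideal gas at 1 atm for each molecule, and 298.15 K; a product that is one molecule has less free motion than the two reactants had, and only the free energy counts that loss of entropy.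

In electronic energy the phenylsulfonyl member shows a reaction energy of -24.0 kcal/mol, the 4-chlorophenyl member one of -25.5 kcal/mol: a difference of 1.5 kcal/mol, and the 4-chlorophenyl member lies lower.

The phenylsulfonyl member's reaction energy in free energy amounts to -6.9 kcal/mol, the 4-chlorophenyl member's to -8.8 kcal/mol; the difference comes to 1.9 kcal/mol, and the lower value belongs to the 4-chlorophenyl member.

The difference, the 4-chlorophenyl member's reaction energy less the phenylsulfonyl member's, is what a formal exchange would cost or give: the 4-chlorophenyl member's reaction forwards together with the phenylsulfonyl member's backwards.

On going from electronic energy to free energy the reaction energy of the phenylsulfonyl member shifts by +17.1 kcal/mol, the one of the 4-chlorophenyl member by +16.7 kcal/mol; that takes the difference from -1.5 kcal/mol to -1.9 kcal/mol: a change of 0.4 kcal/mol.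

In this class, where 490 pairs of 505 reactions are counted, signs aside, the median is 17.6 kcal/mol for a reaction energy's shift and 0.4 kcal/mol for a difference's change, and 0.7 kcal/mol bounds the change in eight pairs out of ten; of 350 pairs with a lower member in electronic energy, that member is still the lower in free energy in 320, the other one in 1, and the call is too close in 29; that count includes this pair.

Given a further pair from this class, take the difference as it stands in electronic energy and use that value in free energy: eight pairs out of ten stay within 0.7 kcal/mol; the ranking is kept in 320 of 350 ranked pairs; one reaction energy alone shifts by 17.6 kcal/mol in the median, at least double the 0.4 kcal/mol of a difference; whether the harmonic treatment is right in itself, these counts do not say.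

This pair: a change of 0.4 kcal/mol in the difference, within the 0.7 kcal/mol that covers eight pairs in ten; in electronic energy as in free energy, the lower reaction energy belongs to the 4-chlorophenyl member.

How often such an estimate holds was counted on some computed cases of the class; for further cases it may hold less often.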